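`C[C:5](C)=[CH:4]F.C1CC1[C:2](=[O:10])[O:1][OH:7]>>C[C:5]1(C)[C@H:4](F)[O:7]1.C1CC1[C:2]([OH:10])=[O:1]`

`C[C:5](C)=[CH:4]C(F)(F)F.C1CC1[C:2](=[O:10])[O:1][OH:7]>>C[C:5]1(C)[C@@H:4](C(F)(F)F)[O:7]1.C1CC1[C:2]([OH:10])=[O:1]`

Taken from left to right as drawn, the one reaction is an epoxidation of an alkene by a peracid (the Prilezhaev reaction) and so is the other.

The single change between the two structures is the group on C4: a fluorine atom in the fluoro member, a trifluoromethyl group in the trifluoromethyl member. On the left-hand side of each reaction stand two molecules. One is an alkene with a double bond between C4 and C5, where C5 carries two methyl groups and C4 carries one hydrogen and the varied group. The other is the same peracid in both members: C2 bears a cyclopropyl group and a double bond to O10, and is joined to O1, which is bonded to O7, which is bonded to H7. On the right-hand side stand an epoxide, whose ring consists of C4, C5 and O7, and a carboxylic acid, in which C2 bears O1 as its double-bonded oxygen and O10 carries the former H7. For both members, the right-hand side has the new bonds C5-O7, C4-O7 and H7-O10; the bonds O7-H7 and O7-O1 are gone. C5-C4 drops to a single bond, C2-O10 drops to a single bond, and O1-C2 rises to a double bond. The varied group sits on C4, an atom whose bonds change, on both sides: on the left it is attached to a carbon of the alkene double bond, next to C5, and on the right to a ring carbon of the epoxide, next to O7 and C5. In the fluoro member, fluorine itself is bonded to C4; in the trifluoromethyl member, the group is bonded to C4 through its carbon, which bears the three fluorines.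

Right-hand side less left-hand side, taken between the separate, relaxed molecules of the two sides: that is either member's reaction energy; the four numbers rest on the structures optimised at B3LYP-D3(BJ)/def2-SVP; the reaction energies compared are electronic ones, for the gas phase; two reaction energies within 1.0 kcal/mol of each other are too close to call; otherwise the more negative one is named as the lower. At B3LYP/def2-SVP, -55.4 kcal/mol is computed as the reaction energy of the fluoro member, -48.6 kcal/mol as that of the trifluoromethyl member, so that the fluoro member lies 6.8 kcal/mol lower. At B3LYP-D3(BJ)/def2-SVP the reaction energy of the fluoro member is -55.3 kcal/mol and that of the trifluoromethyl member -48.7 kcal/mol: the fluoro member is lower in reaction energy by 6.6 kcal/mol. Run the trifluoromethyl member's reaction forwards and the fluoro member's backwards, on paper: the energy of that exchange is the trifluoromethyl member's reaction energy less the fluoro member's. The step from B3LYP/def2-SVP to B3LYP-D3(BJ)/def2-SVP changes the reaction energy of the fluoro member by +0.1 kcal/mol and that of the trifluoromethyl member by -0.1 kcal/mol; the difference between the two changes by 0.2 kcal/mol, from +6.8 kcal/mol to +6.6 kcal/mol. Within the class (570 counted pairs from 412 reactions), 0.1 kcal/mol is the median size of a difference's change, 0.1 kcal/mol that of a reaction energy's shift; in eight pairs out of ten the change is 0.2 kcal/mol or less; a lower member can be named at B3LYP/def2-SVP in 315 pairs: at B3LYP-D3(BJ)/def2-SVP the same member is lower in 309, the other in none, and the call is too close in 6; this pair was itself counted. On a further pair from this class, take the difference at B3LYP-D3(BJ)/def2-SVP to be its value at B3LYP/def2-SVP: within 0.2 kcal/mol of that value eight times out of ten; in 309 of the 315 ranked pairs the lower member stays the same; in this class one reaction energy alone shifts no more than a difference changes: 0.1 kcal/mol against 0.1 kcal/mol in the median; agreement between the two settings is counted; the accuracy of either level is a separate matter. This pair's own difference changes by 0.2 kcal/mol between the two settings, within the rule's 0.2 kcal/mol; at B3LYP/def2-SVP as at B3LYP-D3(BJ)/def2-SVP, the lower reaction energy belongs to the fluoro member.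

How often such an estimate holds was counted on some computed cases of the class; for further cases it may hold less often.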